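Draw the two alkynes side by side and look at what sits on the triple bond. The 3-cyanophenyl member runs as `[CH2:1]=[N+:2]=[N-:9].C[C:4]#[C:5]c1cccc(C#N)c1>>C[C:4]1=[C:5](c2cccc(C#N)c2)[N:9]=[N:2][CH2:1]1`, and the difluoromethyl member runs as `[CH2:1]=[N+:2]=[N-:9].C[C:4]#[C:5]C(F)F>>C[C:4]1=[C:5](C(F)F)[N:9]=[N:2][CH2:1]1`. In both, the partner `[CH2:1]=[N+:2]=[N-:9]` adds across the triple bond between C4 and C5, and a ring of five atoms closes. Two new bonds form: C1 joins C4, and N9 joins C5. C4 carries a methyl group in both reactions. The one thing changed is the group on C5: a benzene ring with a cyano group at its meta position in one member, and a carbon bearing two fluorines and one hydrogen in the other. So the change sits directly on an atom that gains a bond, and one atom away from C4, the other carbon that gains a bond.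

A chemist holding these two alkynes has three questions. What does the swap do to the barrier? Does the new bond at C5 respond, or the one at C4, or both? And does the swap touch where the step ends?

Start with the barrier. Unless something else is named, an energy here is an electronic energy at ωB97M-V/def2-TZVP on geometries from B3LYP-D3(BJ)/def2-SVP in the gas phase and a barrier is counted from the complex of the two partners. With that settled, from the difluoromethyl member to the 3-cyanophenyl member the barrier in electronic energy above the complex of the two partners at ωB97M-V/def2-TZVP//B3LYP-D3(BJ)/def2-SVP in the gas phase goes up by 2.8 kcal/mol, from 19.0 kcal/mol to 21.8 kcal/mol.

Now the transition states, where C1, N2, N9, C5 and C4 form a ring of five atoms in each member. The bond to look at next is N9-C5, the one that ends on the carbon bearing the changed group. How long is it at the saddle point? N9-C5 at the transition state of the 3-cyanophenyl member, 2.48 Å, is longer than that bond at the transition state of the difluoromethyl member, 2.35 Å. The other new bond, C1-C4, ends on the carbon with the methyl group, one atom away from the change. What happens there? C1-C4 at the transition state of the 3-cyanophenyl member, 2.16 Å, is shorter than that bond at the transition state of the difluoromethyl member, 2.24 Å.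

To judge how far each bond has come, look at bond orders. The bond orders are of Wiberg's kind, in the IAO basis, at B3LYP-D3(BJ)/def2-SVP. In the 3-cyanophenyl member, which of the two new bonds has come further? At the transition state of the 3-cyanophenyl member, N9-C5 is less advanced than C1-C4. Set side by side, the two members are about the same in the share of its change in bond order that C1-C4 has made and the share of its change in bond order that N9-C5 has made, all at the transition state. Where on the path do these saddle points stand? The transition state is early in both members.

Where does each step end, once the ring is closed? The reaction energy in electronic energy between the minima at the two ends of the path at ωB97M-V/def2-TZVP//B3LYP-D3(BJ)/def2-SVP in the gas phase for the difluoromethyl member, -54.7 kcal/mol, is lower than that for the 3-cyanophenyl member, -52.0 kcal/mol.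

And the N9-C5 distance at the transition state: does the barrier go along with it?

In this pair the lower barrier in electronic energy above the complex of the two partners at ωB97M-V/def2-TZVP//B3LYP-D3(BJ)/def2-SVP in the gas phase goes with the shorter N9-C5 distance at the transition state.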